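Notes on one step, structures first: `c1(Nc2ccc(cc2)Oc2ccccc2)snc([O-:8])c1/C(=N/[H])NC(C)C.[CH3:7][Cl:1]>>c1(Nc2c(/C(NC(C)C)=N/[H])c([O:8][CH3:7])ns2)ccc(cc1)Oc1ccccc1.[Cl-:1]`. O8 bears the formal negative charge and sits on a carbon of a five-membered ring that holds one sulfur and one nitrogen. That carbon is bonded to the ring nitrogen on one side. On its other side lies a ring carbon carrying a carbon with an imine nitrogen and an isopropylamino nitrogen. The remaining ring carbon, bonded to sulfur, carries a nitrogen linked to a para-phenoxyphenyl ring. C7 carries three hydrogens and Cl1. In the product O8 is bonded to C7, and Cl1 stands alone as chloride with the negative charge.

In kind, the step is a halide displacement at carbon by an aryloxide.

O8-C7 forms and C7-Cl1 breaks. How high is the barrier of this step? And what does that word name, when one saddle point can be quoted as several numbers? Which kind of energy, counted from where?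

To pin the convention down, gas-phase electronic energy is meant, counted from the separated molecules, save where noted. The neural network potential OrbMol v2 gave the structures and energies. Base entry for these notes: this step has a barrier that comes to 8.8 kcal/mol above the separate molecules, in electronic energy. A single starting conformer underlies the barrier.

The next kind of energy on my list is free energy, with low modes handled after Grimme. In that treatment each vibration's entropy lies between that of a harmonic oscillator and that of a free rotor, closer to the rotor the softer the vibration, while zero-point energy and enthalpy stay harmonic. Where does that put the saddle point? On the scale of free energy (298 K, 1 atm, Grimme's treatment of low modes), the barrier counted from the separate molecules lies 11.4 kcal/mol above its value in electronic energy. The entry to keep here is a barrier that comes to 20.2 kcal/mol above the isolated molecules, in free energy.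

Now the zero. Where does the count begin? The two partners also form a pair at a minimum on the reactant side, and that minimum is a zero of its own. The step then has a barrier that comes to 18.5 kcal/mol above the two partners' complex, in electronic energy. The electronic barrier is 9.7 kcal/mol higher from the partners' complex than from the isolated molecules. For the free-energy column, this step has a barrier that comes to 20.0 kcal/mol above the complex of both partners, in free energy. The potential was fitted to ωB97M-V/def2-TZVPD.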